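`C/[CH:7]=[CH:5]/[CH:9]=[CH:4]/C.N#C[C:1]#[CH:6]`

What is the barrier of this step, and which numbers can be quoted for one and the same saddle point?

The ring in which the bonds change has six atoms, C7, C5, C9, C4, C1 and C6, and the reaction as drawn is `C/[CH:7]=[CH:5]/[CH:9]=[CH:4]/C.N#C[C:1]#[CH:6]>>C[C@H:7]1[CH:5]=[CH:9][C@@H:4](C)[C:1](C#N)=[CH:6]1`. The step drawn here, read from left to right, is a Diels-Alder reaction with an alkyne as the dienophile. Four of these ring atoms come from the diene `C/[CH:7]=[CH:5]/[CH:9]=[CH:4]/C`, and its two ends, C7 and C4, each carry a methyl group. The other two come from `[CH:6]#[C:1]C#N`, where C1 carries the cyano group and C6 carries a hydrogen. Two bonds form, C7-C6 and C4-C1. C7-C5 and C9-C4 each drop to a single bond, and C5-C9 rises to a double bond. C6-C1 goes from a triple bond to a double bond. The product `C[C@H]1C=C[C@@H](C)C(C#N)=C1` contains a ring of six carbon atoms with two double bonds.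

Three questions remain open. How high is the saddle point? What becomes of that figure when the same geometries go to other levels? Where does the step lead?

A barrier needs its terms named. Here the level is ωB97M-V/def2-TZVP//B3LYP-D3(BJ)/def2-SVP in the gas phase, the energies are given in electronic energy and a barrier is counted from the separated molecules, unless something else is named. The step has to cross an 18.2 kcal/mol barrier in electronic energy above the separated molecules at ωB97M-V/def2-TZVP//B3LYP-D3(BJ)/def2-SVP in the gas phase.

Now the other levels, side by side: with the saddle point and the minima on both sides kept as optimised at B3LYP-D3(BJ)/def2-SVP, the barrier in electronic energy above the separated molecules in the gas phase comes to 10.6 kcal/mol at B3LYP-D3(BJ)/def2-SVP, 14.7 kcal/mol at M06-2X/6-31G(d), 17.5 kcal/mol at M06-2X/def2-TZVP and 18.2 kcal/mol at ωB97M-V/def2-TZVP. One comparison starts from the level of the geometries: going from B3LYP-D3(BJ)/def2-SVP to M06-2X/6-31G(d)//B3LYP-D3(BJ)/def2-SVP, in electronic energy in the gas phase, raises the barrier, counted from the separated molecules, by 4.1 kcal/mol. A second comparison starts from the same place: going from B3LYP-D3(BJ)/def2-SVP to M06-2X/def2-TZVP//B3LYP-D3(BJ)/def2-SVP, in electronic energy in the gas phase, raises the barrier, counted from the separated molecules, by 6.9 kcal/mol.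

That leaves the end of the path. The step shows a reaction energy that comes to -61.8 kcal/mol in electronic energy between the minima at the two ends of the path at B3LYP-D3(BJ)/def2-SVP in the gas phase. The step reaches a reaction energy that comes to -65.3 kcal/mol in electronic energy between the minima at the two ends of the path at ωB97M-V/def2-TZVP//B3LYP-D3(BJ)/def2-SVP in the gas phase.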